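`C[C:10]#[N+:9][C-:8](c1ccoc1)[CH:4]=[C:5](C)[CH3:2]`

H2-C2 has to break and H2-C10 has to form: one hydrogen, H2, leaves the methyl carbon C2 and ends up on the nitrile carbon C10. The chain between the two carbons runs C2, C5, C4, C8, N9, C10. The reaction as drawn is `C[C:10]#[N+:9][C-:8](c1ccoc1)[CH:4]=[C:5](C)[CH3:2]>>C/[CH:10]=[N:9]/[C:8](c1ccoc1)=[CH:4]\[C:5](C)=[CH2:2]`.

The step drawn here, read from left to right, is a [1,6] shift of hydrogen from a methyl group, cis to the dipole on the far carbon of the vinyl group, to the nitrile carbon of a C-vinyl nitrile ylide, giving a 2-azatriene.

Read the left side atom by atom. C10 carries a methyl group and is triply bonded to N9, which bears the formal positive charge. N9 is joined to C8, which bears the formal negative charge. C8 also holds a furan ring and C4. C4 is doubly bonded to C5, and C5 carries C2 and a second methyl group.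

Read the right side the same way. Both formal charges are gone, and the triple bond at N9 has become a double bond. C10 now carries the former H2. C2-C5 rises to a double bond, C4-C8 rises to a double bond, and C5-C4 drops to a single bond. C8 keeps its furan ring, and C5 keeps its methyl group.

Following H2 along the path takes two conventions. What follows is electronic energy at B3LYP-D3(BJ)/def2-SVP in the gas phase, with each barrier counted from the minimum at the reactant end of the path, wherever nothing else is named. The bond orders are of Wiberg's kind, in the IAO basis. The path has a single stage.

With C2 on one side and C10 on the other, where does H2 stand at the opening of the stretch in which the bonds change? 1% of the way along the stretch of the path in which the bonds change, the electronic energy at B3LYP-D3(BJ)/def2-SVP in the gas phase lies 4.0 kcal/mol above the minimum at the reactant end of the path; H2-C10 measures 2.11 Å (bond order 0.05), H2-C2 measures 1.11 Å (0.90).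

Where does the transition state lie? The transition state lies at 58% of the stretch of the path in which the bonds change.

What lengths do H2-C10 and H2-C2 have at that point? 58% of the way along the stretch of the path in which the bonds change, the electronic energy at B3LYP-D3(BJ)/def2-SVP in the gas phase lies 10.5 kcal/mol above the minimum at the reactant end of the path; H2-C10 measures 1.44 Å (bond order 0.39), H2-C2 measures 1.31 Å (0.54).

How far have the two bonds come there, by bond order? The two forming and breaking bonds have made 43% of their change in bond order at the transition state, on average: by that measure (under 40% early, over 60% late) it is central; where it lies on the way, in per cent of the stretch, is another measure.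

How high is the climb to that saddle point? The calculation finds a barrier that comes to 10.5 kcal/mol above the minimum at the reactant end of the path, in electronic energy at B3LYP-D3(BJ)/def2-SVP in the gas phase. Beside it stands a barrier that comes to 14.0 kcal/mol above the minimum at the reactant end of the path, in electronic energy at ωB97M-V/def2-TZVP//B3LYP-D3(BJ)/def2-SVP in the gas phase.

Further along, where does H2 stand between C2 and C10? 95% of the way along the stretch of the path in which the bonds change, the electronic energy at B3LYP-D3(BJ)/def2-SVP in the gas phase lies 4.8 kcal/mol below the minimum at the reactant end of the path; H2-C10 measures 1.10 Å (bond order 0.86), H2-C2 measures 1.98 Å (0.05). At 95% of that stretch the path is not yet at its end: the energy there lies 13.2 kcal/mol above the minimum at the product end of the path. The step has a -18.0 kcal/mol reaction energy between the minima at the two ends of the path, in electronic energy at B3LYP-D3(BJ)/def2-SVP in the gas phase.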